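`[C-:9]#[O+:6].C[N:8](C)[C:2]#N`

Two bonds have to be made, C9-C2 and N8-C9, and one has to be broken, N8-C2, while C9-O6 is drawn triple in `[C-]#[O+]` and double in the product. The two reactions are `[C-:9]#[O+:6].C[N:8](C)[C:2]#N>>C[N:8](C)[C:9](=[O:6])[C:2]#N` and `[C-:9]#[O+:6].C[NH:8][C:2]#N>>C[NH:8][C:9](=[O:6])[C:2]#N`. They differ in one group: the methyl member carries a methyl group on N8 at the place where the hydrogen member carries a hydrogen. That group sits directly on a reacting atom. N8-C2 breaks and N8-C9 forms at this very nitrogen.

Before anything can be said about this group, three things have to be known. What happens to the barrier? What happens at the two bonds on N8 at the transition state? Where does each member end?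

The barrier comes first. Barriers are counted from the complex of the two partners; unless something else is named they are given in electronic energy, in the gas phase, at ωB97M-V/def2-TZVP//B3LYP-D3(BJ)/def2-SVP. In the calculation, from the hydrogen member to the methyl member the barrier in electronic energy above the complex of the two partners at ωB97M-V/def2-TZVP//B3LYP-D3(BJ)/def2-SVP in the gas phase goes down by 2.0 kcal/mol, from 69.0 kcal/mol to 67.0 kcal/mol.

A barrier is one number per member, and the bonds have to be inspected one at a time. The bond orders are of Wiberg's kind, in the IAO basis and the charges are IAO charges, at B3LYP-D3(BJ)/def2-SVP. The group sits on N8. The bond to ask about now is N8-C2, the one that breaks. Has it kept up with C9-C2? At the transition state of the hydrogen member, C9-C2 is further along than N8-C2, and at the transition state of the methyl member, C9-C2 is further along than N8-C2.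

The other bond at this nitrogen is N8-C9, the one that forms. Has that one kept up with C9-C2? C9-C2 is further along than N8-C9 at the transition state of the hydrogen member, and at the transition state of the methyl member, C9-C2 is further along than N8-C9.

And when the two members are set side by side? The two members are about the same in the share of its change in bond order that C9-C2 has made, the share of its change in bond order that N8-C9 has made, the share of its change in bond order that N8-C2 has made, the charge on C9 and the charge on C2, all at the transition state. Where on the path does the saddle point stand? The transition state is late in both members.

The atom that bears the change still has to be inspected, and the question there is its charge. The charge on N8 at the transition state of the hydrogen member, -0.35 e, is more negative than that at the transition state of the methyl member, -0.20 e.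

Where does each path end? In the calculation, the reaction energy in electronic energy between the minima at the two ends of the path at ωB97M-V/def2-TZVP//B3LYP-D3(BJ)/def2-SVP in the gas phase for the hydrogen member, -14.6 kcal/mol, is higher than that for the methyl member, -15.8 kcal/mol.

One check remains: how far does the effect on the barrier hang on the method? The calculation comes to a 60.7 kcal/mol barrier in electronic energy above the complex of the two partners at B3LYP-D3(BJ)/def2-SVP in the gas phase for the hydrogen member. Beside it stands a 59.0 kcal/mol barrier in electronic energy above the complex of the two partners at B3LYP-D3(BJ)/def2-SVP in the gas phase for the methyl member.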